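`C[S:5]Cc1cc(F)cc(F)c1.N#C[CH2:9][Br:4]`

Two bonds change in this step: S5-C9 forms and C9-Br4 breaks. The reaction as drawn is `C[S:5]Cc1cc(F)cc(F)c1.N#C[CH2:9][Br:4]>>C[S@@+:5](Cc1cc(F)cc(F)c1)[CH2:9]C#N.[Br-:4]`. The step drawn here, read from left to right, is a bimolecular alkylation of a sulfide by an alkyl halide to a sulfonium salt.

On the left, S5 has two carbon neighbours: a methyl group and a benzyl group whose ring bears two fluorine atoms. C9 is a methylene carbon between the cyano group and Br4. On the right, S5 has three carbon neighbours and a formal positive charge, and Br4 stands alone as bromide with a formal negative charge.

One saddle point separates these two sides, and its height can be quoted in several ways. How high is the barrier? From which zero is it counted? What becomes of it when the method changes, and when the medium changes? Where does the step end?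

Start with the height, and with a convention: barriers are counted from the separated molecules; unless something else is named they are given in electronic energy, in a conductor-like polarizable continuum model of acetonitrile, at ωB97M-V/def2-TZVP//B3LYP-D3(BJ)/ma-def2-SVP (with p functions on hydrogen); the geometries were optimised in that medium too. On that footing the calculation finds a barrier in electronic energy above the separated molecules at ωB97M-V/def2-TZVP//B3LYP-D3(BJ)/ma-def2-SVP (with p functions on hydrogen) in a conductor-like polarizable continuum model of acetonitrile that comes to 19.5 kcal/mol.

That zero is one of two. Once the partners have met, they sit in a complex at the reactant end of the path, and this minimum is a starting point of its own. Taken from this minimum, the same saddle point carries a barrier in electronic energy above the complex of the two partners at ωB97M-V/def2-TZVP//B3LYP-D3(BJ)/ma-def2-SVP (with p functions on hydrogen) in a conductor-like polarizable continuum model of acetonitrile that comes to 22.5 kcal/mol.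

How far apart do the two zeros lie at the level of the optimised geometries? Counted from the complex of the two partners the barrier in electronic energy at B3LYP-D3(BJ)/ma-def2-SVP (with p functions on hydrogen) in a conductor-like polarizable continuum model of acetonitrile is 4.0 kcal/mol higher than counted from the separated molecules. Keep basis-set superposition in mind: with a double-zeta basis, partners that sit close use each other's basis functions, so the complex and the saddle point both come out a few kcal/mol too low relative to the separated molecules.

Next the structures stay as they are and only the method changes. What does each method give for the climb? With the saddle point and the minima on both sides kept as optimised at B3LYP-D3(BJ)/ma-def2-SVP (with p functions on hydrogen), the barrier in electronic energy above the separated molecules in a conductor-like polarizable continuum model of acetonitrile comes to 10.2 kcal/mol at B3LYP-D3(BJ)/ma-def2-SVP (with p functions on hydrogen), 10.2 kcal/mol at B3LYP-D3(BJ)/def2-TZVP, 19.8 kcal/mol at ωB97X-D/def2-TZVP and 19.5 kcal/mol at ωB97M-V/def2-TZVP.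

The medium comes last, with the structures again untouched. What does each continuum do to the barrier? Going from the gas phase to a conductor-like polarizable continuum model of dichloromethane at B3LYP-D3(BJ)/ma-def2-SVP (with p functions on hydrogen), both on the geometries optimised in a conductor-like polarizable continuum model of acetonitrile, in electronic energy, lowers the barrier, counted from the separated molecules, by 6.7 kcal/mol. Likewise, going from the gas phase to a conductor-like polarizable continuum model of acetonitrile at B3LYP-D3(BJ)/ma-def2-SVP (with p functions on hydrogen), both on the geometries optimised in a conductor-like polarizable continuum model of acetonitrile, in electronic energy, lowers the barrier, counted from the separated molecules, by 7.7 kcal/mol. For the third medium, going from the gas phase to a conductor-like polarizable continuum model of water at B3LYP-D3(BJ)/ma-def2-SVP (with p functions on hydrogen), both on the geometries optimised in a conductor-like polarizable continuum model of acetonitrile, in electronic energy, lowers the barrier, counted from the separated molecules, by 7.8 kcal/mol.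

Where does the step lead, once S5-C9 stands and Br4 has gone? The path ends with a reaction energy of -6.2 kcal/mol in electronic energy between the minima at the two ends of the path at B3LYP-D3(BJ)/ma-def2-SVP (with p functions on hydrogen) in a conductor-like polarizable continuum model of acetonitrile. The step has a reaction energy of -5.5 kcal/mol in electronic energy between the minima at the two ends of the path at ωB97M-V/def2-TZVP//B3LYP-D3(BJ)/ma-def2-SVP (with p functions on hydrogen) in a conductor-like polarizable continuum model of acetonitrile.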